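`CN(C)C(=O)[CH2:9][C:3](C)(C)[Se@:2](C)=[O:7]`

C3 carries two methyl groups and Se2; C9, bonded to C3, is a methylene carbon that bears the dimethylamide group, and H9 is one of its two hydrogens. Se2 also holds a methyl group, is drawn double-bonded to O7, and is the one stereocentre of the drawing. The step as drawn: `CN(C)C(=O)[CH2:9][C:3](C)(C)[Se@:2](C)=[O:7]>>CN(C)C(=O)[CH:9]=[C:3](C)C.C[Se:2][OH:7]`. The step drawn here, read from left to right, is a selenoxide syn elimination. On the left stands a single molecule, with the selenium group and the amide group on neighbouring carbons. On the right stand two molecules. One is `C[C:3](C)=[CH:9]C(=O)N(C)C`, an unsaturated amide with C9 and C3 as its alkene carbons. The other is `C[Se:2][OH:7]`, a small selenium compound in which Se2 keeps one carbon partner, its methyl group, and O7 carries the former H9. H9-O7 is the new bond. H9-C9 breaks, and H9 passes from C9 to O7, an oxygen of the same molecule. C3-Se2 breaks as well, which parts the selenium fragment from the carbon chain. C9-C3 rises to a double bond. The selenium-oxygen bond, drawn double on the left, is drawn single on the right. C9 ends up with one hydrogen.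

Only the level of the energy changes: the geometries are those of B3LYP-D3(BJ)/def2-SVP; the energies are electronic, in the gas phase; each reaction energy is taken between the separate, relaxed molecules of the two sides. For this step the calculation gives a reaction energy of 0.8 kcal/mol at M06-2X/def2-TZVP and of 1.9 kcal/mol at ωB97M-V/def2-TZVP, a shift of +1.1 kcal/mol. Within the class, over 99 counted steps, the median shift is +1.0 kcal/mol and eight of ten fall between +0.6 kcal/mol and +1.4 kcal/mol; among those counted, this step lies inside that span. As to a further step of the class, the reaction energy at ωB97M-V/def2-TZVP is estimated as the one at M06-2X/def2-TZVP plus 1.0 kcal/mol, give or take 0.4 kcal/mol, as far as that span reaches from the median; the margin is on the shift between the two levels alone, not on how accurate either level is. Applied to this step, the rule turns 0.8 kcal/mol into 1.8 kcal/mol (plus 1.0 kcal/mol); at ωB97M-V/def2-TZVP the calculation gives 1.9 kcal/mol; 0.1 kcal/mol apart, inside the margin.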